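I start with the drawn structures: `Cn1c2ncccc2c(/[CH:2]=[CH:3]/C(=O)NNC(c2ccc(OC)c(c2)OC)=O)c1-c1ccccc1.[cH:4]1[cH:9][cH:7][cH:6]o1>>COc1cc(ccc1OC)C(=O)NNC([C@H:3]1[C@@H:4]2[CH:9]=[CH:7][C@@H:6](O2)[C@@H:2]1c1c(n(C)c2ncccc12)-c1ccccc1)=O`. I begin with the labels. C3 and C2 are the alkene carbons of the substrate. C3 carries the carbonyl group of the hydrazide. C2 carries the fused ring system, and that system bears a phenyl group. In the furan, C6 and C4 are the carbons bonded to oxygen. C7 and C9 lie between them.

Now the changes. C2-C6 forms. C3-C4 forms. C3-C2 drops to a single bond. C6-C7 and C9-C4 drop to single bonds. C7-C9 rises to a double bond. I check the product as drawn: a six-membered carbon ring, bridged by the furan oxygen.

The drawing shows a Diels-Alder reaction.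

What does a forecast from the structures say? The forecaster was given the drawings, the bonds that change, the method and the questions, and no number. The forecaster reasoned that the furan would be a poor diene because the reaction costs it its ring stabilisation. The forecaster judged the alkene to be only modestly activated. It reasoned that the one carbonyl group would be weakened by the hydrazide nitrogen. It expected the electron-rich ring on C2 to donate into the alkene and lower its electrophilicity. It thought that this conjugation would be partly given up at the transition state. It expected the aryl group on C2 to add a cost of its own. All of this should raise the barrier above that of a simple acrylate with furan. The forecaster assumed that dispersion contact between the two molecules would offset part of the cost. It guessed a single value for the barrier.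

For the bonds, the forecaster pictured the furan donating electrons into the alkene. It expected C6 to attack C2 and negative charge to build on C3. That preference should make C2-C6 the more advanced bond. The forecaster argued that the aryl group would resist close approach at C2 and would reduce the polarisation of the alkene. The forecaster concluded that the gap between the two bonds would be moderate. It guessed a length for each forming bond, with C2-C6 the shorter of the two.

Now I go to the energy. Gas-phase electronic energy is meant, counted from the separated molecules. Both geometries and energies rest on OrbMol v2, a neural network potential. The potential imitates ωB97M-V/def2-TZVPD. A small network trained on like steps at the potential's target DFT level corrected geometries and energies alike. The step costs a 19.3 kcal/mol barrier. The blind forecast of 23.0 kcal/mol for the barrier proved 3.7 kcal/mol too high. For the two sides I note a -9.6 kcal/mol reaction energy, between the separated, relaxed molecules of both sides. A single starting conformer lies behind the barrier.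

Next come the bonds. The charges and the Wiberg bond orders stem from GFN2-xTB. The transition state shows a C2-C6 bond order of 0.39 in the transition state and a C3-C4 bond order of 0.34. The alkene has a C3-C2 bond order of 1.38. In the furan ring I read a C6-C7 bond order of 1.28, a C7-C9 bond order of 1.57 and a C9-C4 bond order of 1.30.

Now the charge. The substrate has taken up electron density at the transition state, and the furan has given up electron density at the saddle point.

Now the lengths. The product has C2-C6 of length 1.57 Å in the path's last minimum and C3-C4 measuring 1.57 Å in the path's last minimum. At the transition state I take one bond at a time. The computed structure has a C2-C6 distance of 2.07 Å at the saddle point. The forecast of 2.12 Å for C2-C6 lay 0.05 Å too long. The second forming bond comes next, and the same structure has C3-C4 of length 2.13 Å at the saddle. The guess of 2.28 Å for C3-C4 proved 0.15 Å too long. The carbonyl group on the alkene lies away from the diene (exo), and the other approach is not told here.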